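`CCc1cc[c:2](-[c:6]2[n:7][o:1][c:9](=O)[o:3]2)cc1`

Which bonds change, and between which labelled atoms, when this dioxazolone breaks into its two products? C6, the ring carbon that bears the aryl group through C2, has N7 and O3 as its two ring neighbours in the step drawn as `CCc1cc[c:2](-[c:6]2[n:7][o:1][c:9](=O)[o:3]2)cc1>>CCc1cc[c:2]([N:7]=[C:6]=[O:3])cc1.O=[C:9]=[O:1]`. The step drawn here, read from left to right, is a loss of carbon dioxide from a dioxazolone to an isocyanate (the Lossen type).

The benzene ring of the reactant carries an ethyl group para to C2. The heterocycle has five ring atoms: two carbons, one nitrogen and two oxygens. C9 lies between O1 and O3 and carries a carbonyl oxygen that bears no label. N7 has O1 as its other ring neighbour and carries no substituent outside the ring.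

The product side holds two molecules: para-ethylphenyl isocyanate and carbon dioxide. C2 passes from C6 to N7: C2-C6 breaks and C2-N7 forms, the one new bond of the step. N7-O1 breaks, and C9-O3 breaks as well. In the isocyanate, C6 stands between N7 and O3, and C6-O3 rises to a double bond. In carbon dioxide, C9 holds O1 and the unlabelled oxygen, and O1-C9 rises to a double bond.

Only the level of the energy changes: the geometries are those of B3LYP-D3(BJ)/def2-SVP; by reaction energy is meant the difference between the separate, relaxed molecules of the two sides; electronic energies in the gas phase are used throughout. At M06-2X/def2-TZVP this step's reaction energy is -38.7 kcal/mol; at ωB97M-V/def2-TZVP it is -37.2 kcal/mol: the reaction energy shifts by +1.5 kcal/mol. Within the class, over 256 counted steps, the median shift is +1.6 kcal/mol, with eight of ten between +1.4 kcal/mol and +1.9 kcal/mol; this step is among those counted and lies inside that span. On a further step of the class, add 1.6 kcal/mol to the value at M06-2X/def2-TZVP, and the result estimates its reaction energy at ωB97M-V/def2-TZVP, usually to within 0.3 kcal/mol, as far as that span reaches from the median; what the margin covers is the shift's spread among the counted steps, not the error of either level. For this step the rule yields -38.7 kcal/mol plus 1.6 kcal/mol, that is -37.1 kcal/mol; at ωB97M-V/def2-TZVP the calculation gives -37.2 kcal/mol, 0.1 kcal/mol away, inside the margin.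

How often such an estimate holds was counted on some computed cases of the class; for further cases it may hold less often.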